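Two bonds have to be made in `C[C:2](=[CH2:3])[C:7](F)=[CH2:1].C/[N:9]=[CH:8]/c1cccnc1>>C[C:2]1=[C:7](F)[CH2:1][N:9](C)[C@H:8](c2cccnc2)[CH2:3]1`: C3-C8 forms and C1-N9 forms. C3 is the methylene end bonded to C2, which bears the methyl group. C1 is the methylene end bonded to C7, which bears the fluorine. In the other molecule, C8 carries the pyridine ring and N9 carries a methyl group. The drawn bonds of both molecules are rearranged as well: C3-C2 drops to a single bond, C7-C1 drops to a single bond, and C8-N9 drops to a single bond, while C2-C7 rises to a double bond. The product is a six-membered ring that holds N9, with the new double bond between C2 and C7.

The step drawn here, read from left to right, is a hetero-Diels-Alder reaction of a diene with a heterodienophile.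

The saddle point of this step and the minima on both sides were optimised at B3LYP-D3(BJ)/def2-SVP. At the saddle point the reacting atoms form a ring of six atoms, and the transition state is exo. Every other level used here is a single point on those geometries. How far does the barrier of this one saddle point differ from level to level? How high is it at each of them? And what reaction energy does each level give? Here the level is B3LYP-D3(BJ)/def2-SVP in the gas phase, energies are told in electronic energy and a barrier is measured from the separated molecules, save where something else is named.

The shifts come before the barriers. The single point that keeps the basis set of the geometry's own level and takes another functional stands at the start: set against B3LYP-D3(BJ)/def2-SVP, PBE0-D3(BJ)/def2-SVP//B3LYP-D3(BJ)/def2-SVP lowers the barrier, counted from the separated molecules, by 1.8 kcal/mol; both barriers are in electronic energy in the gas phase. That functional with another basis set comes next: set against B3LYP-D3(BJ)/def2-SVP, PBE0-D3(BJ)/def2-TZVP//B3LYP-D3(BJ)/def2-SVP raises the barrier, counted from the separated molecules, by 1.6 kcal/mol; both barriers are in electronic energy in the gas phase. A third functional is then brought in: set against B3LYP-D3(BJ)/def2-SVP, M06-2X/6-311+G(d,p)//B3LYP-D3(BJ)/def2-SVP raises the barrier, counted from the separated molecules, by 5.0 kcal/mol; both barriers are in electronic energy in the gas phase. The fourth functional closes the series: set against B3LYP-D3(BJ)/def2-SVP, ωB97X-D/def2-TZVP//B3LYP-D3(BJ)/def2-SVP raises the barrier, counted from the separated molecules, by 8.2 kcal/mol; both barriers are in electronic energy in the gas phase.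

Now the barriers themselves, in the same order. The geometry's own level gives a barrier that comes to 17.4 kcal/mol in electronic energy above the separated molecules at B3LYP-D3(BJ)/def2-SVP in the gas phase. The opening single point gives a barrier that comes to 15.6 kcal/mol in electronic energy above the separated molecules at PBE0-D3(BJ)/def2-SVP//B3LYP-D3(BJ)/def2-SVP in the gas phase. The next one gives a barrier that comes to 19.0 kcal/mol in electronic energy above the separated molecules at PBE0-D3(BJ)/def2-TZVP//B3LYP-D3(BJ)/def2-SVP in the gas phase. The third single point yields a barrier that comes to 22.4 kcal/mol in electronic energy above the separated molecules at M06-2X/6-311+G(d,p)//B3LYP-D3(BJ)/def2-SVP in the gas phase. The series ends with a barrier that comes to 25.6 kcal/mol in electronic energy above the separated molecules at ωB97X-D/def2-TZVP//B3LYP-D3(BJ)/def2-SVP in the gas phase.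

The two ends of the step remain to be compared. For the ring and its two starting molecules, the geometry's own level gives a -30.8 kcal/mol reaction energy in electronic energy between the separate, relaxed molecules of the two sides at B3LYP-D3(BJ)/def2-SVP in the gas phase. The opening single point gives a -40.6 kcal/mol reaction energy in electronic energy between the separate, relaxed molecules of the two sides at PBE0-D3(BJ)/def2-SVP//B3LYP-D3(BJ)/def2-SVP in the gas phase. The next one gives a -34.6 kcal/mol reaction energy in electronic energy between the separate, relaxed molecules of the two sides at PBE0-D3(BJ)/def2-TZVP//B3LYP-D3(BJ)/def2-SVP in the gas phase. The third single point yields a -32.2 kcal/mol reaction energy in electronic energy between the separate, relaxed molecules of the two sides at M06-2X/6-311+G(d,p)//B3LYP-D3(BJ)/def2-SVP in the gas phase. The series ends with a -31.6 kcal/mol reaction energy in electronic energy between the separate, relaxed molecules of the two sides at ωB97X-D/def2-TZVP//B3LYP-D3(BJ)/def2-SVP in the gas phase.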